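How close can someone get to the barrier and the transition state of this step from the drawn structures alone?

Start with what the forecaster had in front of it. It could see the two structures, the bonds that change, the level, the medium and what was being asked. It could see no number of the calculation: no energy, no distance, no bond order. So let us read the drawing just as it did, follow its reasoning, and then go through the calculation item by item.

The reaction as drawn is `c1ccc([C:3]#[N+:2][CH2-:8])cc1.Clc1cccc([C:4]#[CH:9])c1>>Clc1cccc([C:4]2=[CH:9][CH2:8][N:2]=[C:3]2c2ccccc2)c1`. The step drawn here, read from left to right, is a 1,3-dipolar cycloaddition of a nitrile ylide to an alkyne. Partner A is `[CH2-:8][N+:2]#[C:3]c1ccccc1`, which bears N2, C3 and C8, and partner B is `[CH:9]#[C:4]c1cccc(Cl)c1`, which bears C4 and C9.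

Look at the atoms in turn. In partner A, C3 carries the phenyl ring and is triply bonded to N2. N2 carries the formal positive charge, and C8 is a methylene end with the formal negative charge. In partner B, C4 and C9 share the triple bond. C4 carries the chlorophenyl ring, with the chlorine in the meta position, and C9 is the terminal carbon with its hydrogen. C3-C4 and C8-C9 form. The product is drawn with a five-membered ring.

Now the forecaster's reasoning. The forecaster reasoned that partner A would be a strongly nucleophilic dipole with its high-lying filled orbital concentrated on C8, but it was probably mistaken about the site: in a nitrile ylide of this kind, that orbital is usually taken to be largest on the nitrile carbon, C3. It reasoned that the chlorophenyl group would lower the empty orbital of the alkyne and put the largest lobe on the open terminal carbon C9. The forecaster expected C8-C9 to be the shorter of the two new bonds at the transition state. It thought that C3-C4 between the two aryl-bearing carbons would stay long. The forecaster judged that a dipole this reactive and a closure this exergonic should give an early transition state. On the barrier, the forecaster reasoned that a hill of enthalpy would combine with the cost of bringing two molecules into one ordered arrangement.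

Now to the calculation, one question at a time. What does the path look like as a whole? The path runs in one stage.

Next, the distances. The path ends with a C3-C4 distance of 1.50 Å at the product end of the path, and the saddle point has a C3-C4 distance of 2.60 Å at the transition state. The forecast of 2.60 Å for C3-C4 was exactly right, which counts as a hit.

The other new bond ends with a C8-C9 distance of 1.50 Å at the product end of the path, and its saddle-point value is a C8-C9 distance of 2.38 Å at the transition state. The forecast of 2.20 Å for C8-C9 was 0.18 Å too short.

How far have the bonds come at that point? To answer this we need a definition: by bond order is meant the Wiberg bond order in the IAO basis, by charge the IAO charge, at B3LYP-D3(BJ)/def2-SVP. The saddle point has C3-C4 with a bond order of 0.12 at the transition state and C8-C9 with a bond order of 0.25. Within the two partners, the same structure has C4-C9 with a bond order of 2.59 and C8-N2 with a bond order of 1.36. C3-C4 stands at 12% of its change in bond order, and C8-C9 stands at 24% of its change in bond order. The two forming bonds have made 18% of their change in bond order on average. The blind forecast that the transition state would be early holds: the saddle point is early.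

Now turn to the frontier orbitals of the separate partners. Partner A has the HOMO of partner A at -5.4 eV at B3LYP-D3(BJ)/def2-SVP and the LUMO of partner A at -1.6 eV at B3LYP-D3(BJ)/def2-SVP. Partner B has the HOMO of partner B at -6.7 eV at B3LYP-D3(BJ)/def2-SVP and the LUMO of partner B at -1.4 eV at B3LYP-D3(BJ)/def2-SVP. The gap from the HOMO of partner A to the LUMO of partner B at B3LYP-D3(BJ)/def2-SVP, 4.0 eV, is smaller than the gap from the HOMO of partner B to the LUMO of partner A at B3LYP-D3(BJ)/def2-SVP, 5.2 eV.

That leaves the energies, and they need a convention: the level is ωB97M-V/def2-TZVP//B3LYP-D3(BJ)/def2-SVP in the gas phase and the energies are given in free energy (low modes after Grimme, 1 M), unless something else is named; a barrier is counted from the separated molecules. The step as a whole comes with a reaction energy of -76.8 kcal/mol in free energy (low modes after Grimme, 1 M) between the separate, relaxed molecules of the two sides at ωB97M-V/def2-TZVP//B3LYP-D3(BJ)/def2-SVP in the gas phase. At the saddle point each partner pays for its distortion: the electronic distortion energy of partner A at B3LYP-D3(BJ)/def2-SVP in the gas phase, 13.5 kcal/mol, is larger than that of partner B, 5.2 kcal/mol. Against that cost stands an electronic interaction energy of -17.2 kcal/mol between the two distorted partners at the transition state at B3LYP-D3(BJ)/def2-SVP in the gas phase.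

How high is the climb itself? Keeping the structures of the saddle point and of the minima on both sides as B3LYP-D3(BJ)/def2-SVP gave them, the barrier in free energy (low modes after Grimme, 1 M) above the separated molecules in the gas phase is 14.4 kcal/mol at B3LYP-D3(BJ)/def2-SVP, 27.9 kcal/mol at B3LYP/6-31G(d), 19.4 kcal/mol at M06-2X/def2-TZVP, 18.3 kcal/mol at ωB97X-D/def2-SVP and 20.1 kcal/mol at ωB97M-V/def2-TZVP. The blind forecast of 19.0 kcal/mol for the barrier in free energy (low modes after Grimme, 1 M) above the separated molecules at ωB97M-V/def2-TZVP//B3LYP-D3(BJ)/def2-SVP in the gas phase was 1.1 kcal/mol too low, which counts as a hit.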